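The drawing `C[C:6]#[C:7]C.c1ccc2c(c1)O[B:1]([Br:9])O2>>C/[C:6](=[C:7](\C)[Br:9])[B:1]1Oc2ccccc2O1` puts one methyl group on each of C6 and C7, and Br9 and two ring oxygens on B1. As drawn, from left to right, this step is a haloboration of an alkyne, boron and the halogen adding to one side over four centres. Two molecules stand on the left. One is a four-carbon alkyne whose triple bond C6-C7 lies between the two methyl groups; as drawn it is symmetric, and its two alkyne carbons differ by their labels alone. The other is a bromoborane. Its ring of five atoms holds the boron, two oxygens and two adjacent carbons of a benzene ring. One molecule stands on the right: an alkene that bears the boron ring on C6 and bromine on C7. New on this side are C6-B1 and C7-Br9, and B1-Br9 is gone. C6-C7 is drawn as a double bond here. In the product, C6 is bonded to B1, C7 and a methyl carbon, while C7 is bonded to Br9, C6 and a methyl carbon, and neither alkene carbon bears a hydrogen. The drawing places the two methyl groups cis to each other across the double bond, with B1 and Br9 cis on the opposite side. The energies are electronic, in the gas phase; both levels are run on one set of geometries, from B3LYP-D3(BJ)/def2-SVP; reaction energies are differences between the separate, relaxed molecules of the two sides. This step's reaction energy reads -19.9 kcal/mol at B3LYP-D3(BJ)/def2-SVP and -17.0 kcal/mol at B3LYP-D3(BJ)/def2-TZVP: the reaction energy shifts by +2.9 kcal/mol. Within the class, over 62 counted steps, shifts run from +2.4 kcal/mol to +4.0 kcal/mol in eight cases of ten, with a median of +3.1 kcal/mol; this step, one of those counted, lies inside that span. Given a further step of the class, its reaction energy at B3LYP-D3(BJ)/def2-SVP plus 3.1 kcal/mol stands for the one at B3LYP-D3(BJ)/def2-TZVP; the margin is 0.9 kcal/mol, as far as that span reaches from the median; such a margin covers the move from one level to the other and says nothing of the error left at the second. This step by the rule: -19.9 kcal/mol plus 3.1 kcal/mol comes to -16.8 kcal/mol; the value computed at B3LYP-D3(BJ)/def2-TZVP is -17.0 kcal/mol, a gap of 0.2 kcal/mol, inside the margin.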